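Look at what sits on the reacting atoms in this step: `Br[C:8]#[N+:6][O-:7].COC(=O)[C:3]#[C:4]c1ccccc1>>COC(=O)[c:3]1[c:8](Br)[n:6][o:7][c:4]1-c1ccccc1`. As drawn, from left to right, this step is a 1,3-dipolar cycloaddition of a nitrile oxide to an alkyne.

Take the bromine-bearing molecule on the left side. What do you see there? A chain of three atoms, C8, N6 and O7, with a bromine on C8. C8-N6 is drawn as a triple bond, N6 has a formal positive charge, and O7, singly bonded to N6, has a formal negative charge.

And its partner? An alkyne, with C3-C4 drawn as a triple bond. C3 carries a methyl ester group, attached through its carbonyl carbon, and C4 carries a phenyl ring. You now have two different ends on each molecule: C8 and O7 on one, C3 and C4 on the other.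

Which end bonds to which? Read the right side of the arrow. C8-C3 forms, joining the bromine-bearing carbon to the ester-bearing carbon, and O7-C4 forms, joining the oxygen to the phenyl-bearing carbon. That makes two new bonds.

Which bonds are gone? None of the drawn connections is lost: no atom leaves its partner. What is the product, then? One molecule, with a five-membered ring made of C3, C8, N6, O7 and C4, and with no formal charges on N6 or O7. C3-C4 and C8-N6, each drawn triple on the left side, are now bonds of that ring.

Both levels are run on one set of geometries, from B3LYP-D3(BJ)/def2-SVP; reaction energies are differences between the separate, relaxed molecules of the two sides; the comparison is of electronic energies in the gas phase. This step's reaction energy reads -89.9 kcal/mol at B3LYP-D3(BJ)/def2-SVP and -83.1 kcal/mol at B3LYP-D3(BJ)/def2-TZVP: a shift of +6.8 kcal/mol. Within the class, over 231 counted steps, the same change of level shifts the reaction energy by +6.5 kcal/mol in the median, by +5.4 kcal/mol to +7.7 kcal/mol in eight of ten; this step, one of those counted, lies inside that span. With a further step of this class in hand, the estimate of the reaction energy at B3LYP-D3(BJ)/def2-TZVP is the value at B3LYP-D3(BJ)/def2-SVP plus 6.5 kcal/mol, give or take 1.2 kcal/mol (how far the span above reaches from its median); the margin is on the shift between the two levels alone, not on how accurate either level is. Worked on this step, -89.9 kcal/mol plus 6.5 kcal/mol makes -83.4 kcal/mol, against -83.1 kcal/mol at B3LYP-D3(BJ)/def2-TZVP, 0.3 kcal/mol away, inside the margin.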